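I start with what the forecaster could see. It had the two structures, the list of bonds that change, the level and the medium. It had no number from the calculation. I will walk the same road and then check each stop.

The reactant is `[n:2]1[cH:7][cH:5][n:6]([CH3:3])[cH:1]1`. It is a five-membered ring with two nitrogens, and the methyl carbon C3 hangs on N6. The product is `[N:2]1=[CH:7][C@H:5]([CH3:3])[N:6]=[CH:1]1`. Now the methyl carbon hangs on C5, the ring carbon next to N6. So the step is a shift of a methyl group from one ring atom to its neighbour. C3-N6 breaks. C3-C5 forms. In the product C5 carries the methyl group and a hydrogen, and the ring is drawn with two carbon-nitrogen double bonds.

Now the forecaster's reasoning, kept short. The forecaster reasoned that a methyl carbon has no lone pair and no pi system to help it move. It pictured a three-centre arrangement in which C3 would bridge N6 and C5 with a weak bond to each. The forecaster judged that nothing else on the ring could take up a developing charge. The barrier should therefore be very high, in the forecaster's view. Both partial bonds were expected to be long, and the breaking bond was expected to be somewhat shorter than the forming one. The forecaster thought the product would lie well above the reactant, so it expected a late transition state that would look like the product.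

That is the forecast. Now I go through the calculation, one item at a time.

Geometry comes before energy. I begin with the bond that breaks. The methyl group starts from a C3-N6 distance of 1.45 Å at the reactant end of the path. The optimised saddle point has a C3-N6 distance of 1.92 Å at the transition state. On this length, the forecast of 1.90 Å for C3-N6 was 0.02 Å too short, which counts as a hit.

Next the bond that forms. The saddle point shows a C3-C5 distance of 1.98 Å. Here the forecast of 2.05 Å for C3-C5 was 0.07 Å too long, which counts as a hit. For reference, the finished bond has a C3-C5 distance of 1.53 Å at the product end of the path.

Now I need an energy, and I fix the convention once: the level is B3LYP-D3(BJ)/def2-SVP in the gas phase and the energies are given in electronic energy, unless something else is named; a barrier is counted from the minimum at the reactant end of the path. How high is the climb? The computed path has a barrier of 69.4 kcal/mol in electronic energy above the minimum at the reactant end of the path at B3LYP-D3(BJ)/def2-SVP in the gas phase. The blind forecast of 72.0 kcal/mol for the barrier in electronic energy above the minimum at the reactant end of the path at B3LYP-D3(BJ)/def2-SVP in the gas phase was 2.6 kcal/mol too high.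

What does the path look like between its ends? I note that the path runs in one stage.

The remaining question is where on that path the saddle point sits. For that I need bond orders, and a word on what they mean: the bond orders are of Wiberg's kind, in the IAO basis and the charges are IAO charges. The methyl carbon is bound to both ring atoms, with C3-N6 with a bond order of 0.46 at the transition state and C3-C5 with a bond order of 0.44. Counted as progress, C3-N6 stands at 55% of its change in bond order, and C3-C5 stands at 44% of its change in bond order. I also take the mean: the two forming and breaking bonds have made 50% of their change in bond order on average. As to the position of the saddle point, the blind forecast that the transition state would be late does not hold: this is a central transition state.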